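In `N#C[C:3]1=[CH:6][CH:9]=[CH:8]C1.FC(F)(F)[CH:5]=[O:2]>>N#C[C@@:3]12C[C@@H:8]([CH:9]=[CH:6]1)[O:2][C@H:5]2C(F)(F)F`, a cyano group stands on C3 of the ring and a trifluoromethyl group stands on C5, the carbonyl carbon of the aldehyde. As drawn, from left to right, this step is a hetero-Diels-Alder reaction of a diene with a heterodienophile.

The diene `N#C[C:3]1=[CH:6][CH:9]=[CH:8]C1` is a cyanocyclopentadiene, a five-membered carbon ring. One double bond joins C3 and C6, a second joins C9 and C8, and the single bond C6-C9 links the two. The termini of the diene are C3, which bears the cyano group and no hydrogen, and C8, which bears one hydrogen. An unlabelled methylene carbon closes the ring between them. The heterodienophile `[O:2]=[CH:5]C(F)(F)F` is trifluoroacetaldehyde: C5 bears one hydrogen and the trifluoromethyl group, and it is double-bonded to O2. Two bonds form. The new bond C3-C5 joins the cyano-bearing terminus to the carbonyl carbon, and the new bond C8-O2 joins the other terminus to the oxygen. C3-C6 and C9-C8 each drop to a single bond, C6-C9 rises to a double bond, and C5-O2 drops to a single bond. In the calculation the transition state is endo, and at the saddle point the reacting atoms C3, C6, C9, C8, O2 and C5 form a ring of six atoms. In the product `N#C[C@:3]12[CH:6]=[CH:9][C@H:8](C1)[O:2][C@H:5]2C(F)(F)F`, a new ring runs through C3, C5, O2, C8, C9 and C6, and the methylene carbon bridges C3 and C8. C3 is now a quaternary carbon that keeps the cyano group, C8 bears the ring oxygen O2 and its hydrogen, and C5 keeps its hydrogen and the trifluoromethyl group.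

Counted from the separated molecules: electronic energies, gas phase, geometries from B3LYP-D3(BJ)/def2-SVP throughout. From M06-2X/def2-TZVP to ωB97M-V/def2-TZVP this step's barrier goes from 15.5 kcal/mol to 14.7 kcal/mol: by -0.8 kcal/mol. Over 638 steps of the class, computed alike, that change has a median of -0.2 kcal/mol; its middle eight tenths run from -1.2 kcal/mol to +0.8 kcal/mol: this step lies inside that span. A small median move, -0.2 kcal/mol: on a next step of this class computed alike allow for 1.0 kcal/mol around the barrier at M06-2X/def2-TZVP with the median added: so near the sum came to the barrier at ωB97M-V/def2-TZVP in eight of ten or more of these steps. This step's own sum, 15.3 kcal/mol, misses its barrier at ωB97M-V/def2-TZVP by 0.6 kcal/mol: within the allowance.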